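Both reactions join butanal, `CCC[CH:1]=[O:8]`, to a haloketene, and the two partners differ in one group: `O=[C:5]=[CH:9]Br` carries bromine in the bromo member and `O=[C:5]=[CH:9]F` carries fluorine in the fluoro member. In both, the halogen stands directly on C9, the terminal carbon of the ketene, an atom that gains a bond in the step. Its neighbour C5 is the central ketene carbon, bearing the ketene oxygen, and C1 is the aldehyde carbon, with its propyl chain and its double bond to O8. Two bonds form, C9-C1 and C5-O8, while C9-C5 and C1-O8 each drop to a single bond. The drawn product of each member is a four-membered ring of three carbons and one oxygen, with the halogen on one ring carbon and the propyl chain on the next.

From these structures the forecaster expected O8 to attack C5 and negative charge to gather on C9. It reasoned that both halogens would make C5 more electrophilic. The forecaster thought that fluorine would repel the charge on C9 and that it would donate into the ketene in the ground state. The forecaster reasoned that bromine would disperse that charge and would donate far less into the ketene. The forecaster concluded that the bromo member would have the lower barrier, and it judged how wide the gap would be.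

What follows is electronic energy at ωB97M-V/def2-TZVP on geometries from B3LYP-D3(BJ)/def2-SVP in the gas phase wherever nothing else is named, with each barrier counted from the separated molecules. The blind forecast that the bromo member would have the lower barrier does not hold: the barrier in electronic energy above the separated molecules at ωB97M-V/def2-TZVP//B3LYP-D3(BJ)/def2-SVP in the gas phase for the bromo member, 18.7 kcal/mol, is higher than that for the fluoro member, 12.0 kcal/mol. As to the separation between the two, the blind forecast of 2.0 kcal/mol for the gap by which the bromo member would lie below the other, both barriers taken in electronic energy above the separated molecules at ωB97M-V/def2-TZVP//B3LYP-D3(BJ)/def2-SVP in the gas phase, came out 8.7 kcal/mol too large. In the calculation, the barrier in electronic energy above the separated molecules at ωB97M-V/def2-TZVP//B3LYP-D3(BJ)/def2-SVP in the gas phase of the bromo member lies 6.7 kcal/mol above that of the fluoro member.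

The transition states come next. By bond order is meant the Wiberg bond order in the IAO basis, by charge the IAO charge, at B3LYP-D3(BJ)/def2-SVP. The transition state is early in both members. The halogen stands on C9, and C9-C1 is the new bond at that atom. At this bond, C9-C1 at the transition state of the fluoro member, 2.48 Å, is longer than that bond at the transition state of the bromo member, 2.42 Å. The other forming bond joins C5 to O8. In that contact, C5-O8 at the transition state of the bromo member, 1.67 Å, is shorter than that bond at the transition state of the fluoro member, 1.75 Å.

Charges on the two ketene carbons are the next thing to look at. At the carbon bearing the halogen, the charge on C9 at the transition state of the bromo member, -0.40 e, is more negative than that at the transition state of the fluoro member, -0.05 e. At the central carbon, the charge on C5 at the transition state of the fluoro member, 0.41 e, is more negative than that at the transition state of the bromo member, 0.44 e. On the aldehyde side, the two members are about the same in the charge on C1 and the charge on O8, all at the transition state.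

Where the step ends is a separate question. For the two products, the reaction energy in electronic energy between the separate, relaxed molecules of the two sides at ωB97M-V/def2-TZVP//B3LYP-D3(BJ)/def2-SVP in the gas phase for the bromo member, -36.8 kcal/mol, is higher than that for the fluoro member, -45.2 kcal/mol. A second pair of barriers completes the energies: the barrier in electronic energy above the separated molecules at B3LYP-D3(BJ)/def2-SVP in the gas phase for the bromo member, 14.5 kcal/mol, is higher than that for the fluoro member, 8.3 kcal/mol.

Does the C5-O8 distance at the transition state go along with the barrier in this pair?

In this pair the lower barrier in electronic energy above the separated molecules at ωB97M-V/def2-TZVP//B3LYP-D3(BJ)/def2-SVP in the gas phase goes with the longer C5-O8 distance at the transition state.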